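`CC(C)[C@@]1(C)C[C@H:6]2[N:4]=[N:2][C@@H:9]1[CH:1]=[N:5]2`

The bonds at stake are C9-N2 and N4-C6, as drawn in `CC(C)[C@@]1(C)C[C@H:6]2[N:4]=[N:2][C@@H:9]1[CH:1]=[N:5]2>>CC(C)[C@@]1(C)C[CH:6]=[N:5][CH:1]=[CH:9]1.[N:2]#[N:4]`. The step drawn here, read from left to right, is a retro-Diels-Alder loss of dinitrogen from the bicyclic adduct of an azine and an alkene. The left side is one molecule, a bicycle whose bridgehead carbons C6 and C9 are linked by three bridges of two atoms each. One bridge is the pair N2 and N4, joined by a double bond, with N2 on C9 and N4 on C6. A second is C1 and N5, also joined by a double bond, with C1 on C9 and N5 on C6. The third runs from C6 through a methylene group to a ring carbon on C9, and that ring carbon carries a methyl and an isopropyl group. C6 and C9 each carry one hydrogen and are drawn with defined stereochemistry. The right side has two molecules: dinitrogen, made of N2 and N4 alone, and a six-membered ring with N5 as its one nitrogen. C9-N2 and N4-C6 break, and no bond forms between atoms that were apart. N2-N4 rises to a triple bond. C9-C1 rises to a double bond, C6-N5 rises to a double bond, and N5-C1 drops to a single bond. On the right, C6 and C9 are doubly bonded carbons with no stereochemistry of their own. By reaction energy is meant the difference between the separate, relaxed molecules of the two sides; the energies are electronic, in the gas phase; only the level of the energy changes: the geometries are those of B3LYP-D3(BJ)/def2-SVP. This step's reaction energy reads -36.2 kcal/mol at B3LYP/def2-SVP and -30.6 kcal/mol at B3LYP-D3(BJ)/def2-SVP; the shift is +5.6 kcal/mol. Within the class, over 538 counted steps, the median shift is +5.4 kcal/mol and eight of ten fall between +4.8 kcal/mol and +5.9 kcal/mol; this step is among those counted and lies inside that span. For a further step of this class, the estimate of the reaction energy at B3LYP-D3(BJ)/def2-SVP is the value at B3LYP/def2-SVP plus 5.4 kcal/mol, with a margin of 0.6 kcal/mol (how far the span above reaches from its median); such a margin covers the move from one level to the other and says nothing of the error left at the second. Worked on this step, -36.2 kcal/mol plus 5.4 kcal/mol makes -30.8 kcal/mol; at B3LYP-D3(BJ)/def2-SVP the calculation gives -30.6 kcal/mol, 0.2 kcal/mol away, inside the margin.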